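Student: How high is the barrier when the amide hands a hydrogen to the allene while its oxygen closes onto the middle carbon, and what does the transition state look like?

Tutor: Let me start where somebody starts who has only the drawings. The forecaster thought of an ene-type transfer through a ring. The forecaster reasoned that neither partner carries anything that would help. The methyl hydrogens of the amide were thought to be only weakly acidic. The amide oxygen was, in the forecaster's view, a weak nucleophile. The forecaster argued that the allene has no group that would pull the oxygen in. It reasoned that bending both molecules into the ring should cost energy, and it expected further cost from disturbing the amide's delocalisation. A high barrier, of the kind seen for thermal ene reactions of unactivated partners, was therefore expected. For the geometry, the forecaster assumed that the hydrogen would sit about midway in its transfer, so that its new bond to carbon should still be stretched. The forecaster pictured the oxygen end as the slower one, so that the new bond from oxygen to carbon should still be long. The forecaster judged bond making and bond breaking to be balanced and the reaction to be close to thermoneutral, and it concluded that the transition state should be neither reactant-like nor product-like.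

Now let us look at the structures and then go through the calculation item by item. To fix the names, partner A is `[CH3:4][C:2](N)=[O:9]`, which bears C2, H4, C4 and O9, and partner B is `C=[C:7]=[CH2:8]`, which bears C7 and C8. The whole change reads `C=[C:7]=[CH2:8].N[C:2](=[O:9])[CH3:4]>>C=[C:7]([O:9][C:2](N)=[CH2:4])[CH3:8]`. Two bonds form, H4-C8 and O9-C7. One bond, C4-H4, breaks. In the drawings C4-C2 rises to a double bond, while C2-O9 drops to a single bond and C8-C7 drops to a single bond. The atoms H4, C4, C2, O9, C7 and C8 make up the ring of six atoms at the transition state.

Begin with the hydrogen. On the amide side the optimised path starts with C4-H4 at 1.10 Å at the reactant end of the path, and the saddle point has C4-H4 at 1.45 Å at the transition state. On the allene side the same structure shows H4-C8 at 1.37 Å. For this distance, the forecast of 1.45 Å for H4-C8 is 0.08 Å longer than the calculated value and counts as a hit. Turning to the oxygen, the calculation finds O9-C7 at 1.93 Å. The forecast of 1.95 Å for O9-C7 is 0.02 Å longer than the calculated value and counts as a hit.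

Lengths are one way to ask how far the ring has come, and bond orders are another. A word on definitions: the charges are IAO charges and the bond orders are of Wiberg's kind, in the IAO basis, at B3LYP-D3(BJ)/def2-SVP. For the bond that breaks, C4-H4 has covered 56% of the way to its product bond order at the transition state. For the two that form, H4-C8 has covered 51% of the way to its product bond order, and O9-C7 has covered 40% of the way to its product bond order. Over the whole set, the three forming and breaking bonds have made 49% of their change in bond order on average. As to where the saddle point lies between the two ends, the blind forecast that the transition state would be central holds: the saddle point is central.

That leaves your question about the height. The convention comes before any energy: unless something else is named, an energy here is an electronic energy at ωB97M-V/def2-TZVP on geometries from B3LYP-D3(BJ)/def2-SVP in the gas phase, and a barrier is counted from the complex of the two partners. The two ends of the path are linked by a reaction energy of -1.7 kcal/mol in electronic energy between the minima at the two ends of the path at ωB97M-V/def2-TZVP//B3LYP-D3(BJ)/def2-SVP in the gas phase. The cost of shaping the two molecules can be read separately for each: the electronic distortion energy of partner A at B3LYP-D3(BJ)/def2-SVP in the gas phase, 38.6 kcal/mol, is larger than that of partner B, 20.0 kcal/mol. Against that cost stands an electronic interaction energy of -19.0 kcal/mol between the two distorted partners at the transition state at B3LYP-D3(BJ)/def2-SVP in the gas phase. For the climb itself the computed answer is a barrier in electronic energy above the complex of the two partners at ωB97M-V/def2-TZVP//B3LYP-D3(BJ)/def2-SVP in the gas phase that comes to 50.1 kcal/mol. Set against that number, the blind forecast of 44.0 kcal/mol for the barrier in electronic energy above the complex of the two partners at ωB97M-V/def2-TZVP//B3LYP-D3(BJ)/def2-SVP in the gas phase lies 6.1 kcal/mol under the calculated value.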